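`FC(F)(F)[C:7]1=[C:6](C(F)(F)F)[C@@H:9]2O[C@H:2]1[CH:1]=[CH:4]2>>FC(F)(F)[C:7]#[C:6]C(F)(F)F.o1[cH:9][cH:4][cH:1][cH:2]1`

`FC(F)(F)[C:7]1=[C:6](C(F)(F)F)[C@@:9]2(c3ccc(Br)cc3)O[C@@H:2]1[CH:1]=[CH:4]2>>FC(F)(F)[C:7]#[C:6]C(F)(F)F.Brc1ccc(-[c:9]2o[cH:2][cH:1][cH:4]2)cc1`

Read from left to right, both reactions drawn here are of one class: each is a retro-Diels-Alder loss of an alkyne from a 7-oxanorbornadiene to a furan.

One change separates the two structures: C9 carries a hydrogen in the hydrogen member and a 4-bromophenyl group in the 4-bromophenyl member. Everything else in the two starting molecules is drawn alike. Each is a bicycle, a six-membered carbon ring spanned by an oxygen bridge. Going round the carbon ring: C2, C1, C4, C9, C6, C7. The oxygen links the two bridgeheads, C2 and C9. C7-C6 is a double bond with a trifluoromethyl group on each of its carbons. C4-C1 is the other double bond, with a hydrogen on each of its carbons. C2 holds a hydrogen in both members.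

In both members, C9-C6 and C2-C7 break. No atoms that were apart become bonded. The varied group sits directly on C9, an atom that loses a bond. C2, the other bridgehead, also loses a bond, and its substituent is the same in both members.

C7 and C6 leave as the same alkyne in both members, with C7-C6 drawn as a triple bond and a trifluoromethyl group at each end. The other product is a furan: the parent furan in the hydrogen member, and a furan with the 4-bromophenyl group on C9, next to the oxygen, in the 4-bromophenyl member. In the furan, C9-C4 and C1-C2 rise to double bonds and C4-C1 drops to a single bond.

A barrier means, for both members, the height above the reactant at its lowest located minimum; one set of geometries, from the gas phase, serves both media; electronic energy and the level B3LYP-D3(BJ)/def2-SVP hold for every barrier here; no lower barrier is named where the two lie within 1.0 kcal/mol.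

The barriers in the gas phase are 32.3 kcal/mol for the hydrogen member and 28.4 kcal/mol for the 4-bromophenyl member; the 4-bromophenyl member's is the lower by 3.9 kcal/mol.

In a conductor-like polarizable continuum model of toluene the calculation gives 32.6 kcal/mol for the hydrogen member and 28.5 kcal/mol for the 4-bromophenyl member: the two lie 4.1 kcal/mol apart, and the 4-bromophenyl member has the lower barrier.

Set against the gas phase, the conductor-like model of toluene moves the hydrogen member's barrier by +0.3 kcal/mol and the 4-bromophenyl member's by +0.1 kcal/mol; the gap between the two, counted as the 4-bromophenyl member's barrier less the hydrogen member's, changes from -3.9 kcal/mol to -4.1 kcal/mol, by 0.2 kcal/mol.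

Over 202 counted pairs, made of 157 reactions of this class, by size, the median move is 0.1 kcal/mol for a barrier and 0.1 kcal/mol for a gap, and eight gaps of ten move by 0.2 kcal/mol or less; among the 95 pairs with a called gap in the gas phase the order is the same in the conductor-like model of toluene for 93, the other way round for none and too close to call for 2; this pair is one of those counted.

For a further pair of this class, carry the gap over from the gas phase to the conductor-like model of toluene unchanged and allow 0.2 kcal/mol, which covers eight cases of ten; a barrier by itself moves by 0.1 kcal/mol in the median, no further than a gap (0.1 kcal/mol); these numbers leave aside how near the continuum model comes to the truth.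

This pair's own move of the gap, 0.2 kcal/mol, lies within the 0.2 kcal/mol of eight in ten; the pair's order holds: the 4-bromophenyl member has the lower barrier in the gas phase and in the conductor-like model of toluene.

How often such an estimate holds was counted on some computed cases of the class; for further cases it may hold less often.

On the same geometries the more reliable ωB97M-V/def2-TZVP gives gas-phase barriers of 37.9 kcal/mol for the hydrogen member and 35.6 kcal/mol for the 4-bromophenyl member.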